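`C[C:1](C)([NH:7][NH2:2])[CH3:3]`

Student: What does a hydroxy group on N2 in place of a hydrogen do to the loss of methane from this hydrazine?

Tutor: Begin with the bonds. C1-C3 breaks, N2-H2 breaks, and C3-H2 forms, giving methane. The hydrogen member is `C[C:1](C)([NH:7][NH2:2])[CH3:3]>>[H]/[N:2]=[NH+:7]\[C-:1](C)C.[CH4:3]`, and the hydroxy member is `C[C:1](C)([NH:7][NH:2]O)[CH3:3]>>C[C-:1](C)/[NH+:7]=[N:2]\O.[CH4:3]`. In both, the reacting atoms C1, N7, N2, H2 and C3 make a ring of five atoms at the transition state. What remains beside methane is drawn with a formal negative charge on C1, a formal positive charge on N7 and a double bond between N7 and N2.

The varied group sits on N2. That is an atom which gives up a bond, the one to H2. It is one atom away from N7 and two atoms away from C1. Three questions are open. How high is each barrier? What do the three bond lengths look like at each saddle point? Which length goes with the barrier?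

For the energies, the level is B3LYP-D3/TZVP in the gas phase and the energies are given in electronic energy, unless something else is named; a barrier is counted from the reactant as the data set optimised it on its own. The energies are the RGD1 data set's own, at B3LYP-D3/TZVP; the set assigned each saddle point to its reaction with a trained classifier and reports no path followed from any of them at a DFT level; bond orders and charges are ours, at B3LYP-D3(BJ)/def2-SVP on the data set's geometries. On the barriers, going from the hydrogen member to the hydroxy member raises the barrier in electronic energy at B3LYP-D3/TZVP in the gas phase (above the reactant as the data set optimised it on its own) by 4.4 kcal/mol, from 66.5 kcal/mol to 70.9 kcal/mol.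

Now set the two saddle points side by side. The group stands on N2. The bond to ask about at once is N2-H2. The optimised structures show N2-H2 at 1.25 Å at the transition state of the hydrogen member and N2-H2 at 1.28 Å at the transition state of the hydroxy member. The partner of H2 in the product is C3, and here C3-H2 at the transition state of the hydroxy member, 1.43 Å, is shorter than that bond at the transition state of the hydrogen member, 1.49 Å. The third bond is the one between C3 and C1, and C1-C3 at the transition state of the hydroxy member, 2.46 Å, is shorter than that bond at the transition state of the hydrogen member, 2.53 Å.

How far has each bond changed? A word on the measure: by bond order is meant the Wiberg bond order in the IAO basis, at B3LYP-D3(BJ)/def2-SVP on the data set's geometries. Within the hydrogen member, at the transition state of the hydrogen member, C1-C3 is further along than N2-H2, and at the transition state of the hydrogen member, C3-H2 is less advanced than C1-C3. For the other member, C1-C3 is further along than N2-H2 at the transition state of the hydroxy member. On the position of the saddle point, the transition state is central in both members. In addition, the two members are about the same in the mean share of their change in bond order that the three forming and breaking bonds have made and the synchronicity, all at the transition state.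

Next, the product side. By the calculation, the reaction energy in electronic energy at B3LYP-D3/TZVP in the gas phase (between the molecules of the two sides, each as the data set optimised it on its own) for the hydrogen member, 25.0 kcal/mol, is lower than that for the hydroxy member, 29.5 kcal/mol.

And the C1-C3 distance at the transition state, set against the barrier?

In this pair the lower barrier in electronic energy at B3LYP-D3/TZVP in the gas phase goes with the longer C1-C3 distance at the transition state.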